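Which way round does this azide add to this alkene, and how high is the barrier each way?

Start with what the drawing tells you. The azide is `CC(C)[N:1]=[N+:6]=[N-:3]`. An isopropyl group sits on N1, N6 stands in the middle of the chain, and N3 at the other end bears no group at all. The alkene is `C[C:2](C1CC1)=[CH2:7]`. Its C2 carries a methyl group and a cyclopropyl ring, and its C7 is a plain methylene end. So the two ends of each molecule differ, and that is what creates the fork.

Each end of the azide must find one end of the alkene, and there are two ways to pair them. In one pairing, named the substituted carbon at substituted nitrogen path, N1 bonds to C2 and N3 bonds to C7: `CC(C)[N:1]=[N+:6]=[N-:3].C[C:2](C1CC1)=[CH2:7]>>CC(C)[N:1]1[N:6]=[N:3][CH2:7][C@@:2]1(C)C1CC1`. That gives `CC(C)[N:1]1[N:6]=[N:3][CH2:7][C@@:2]1(C)C1CC1`, with the nitrogen bearing the isopropyl group right beside the carbon holding the methyl and cyclopropyl groups. In the other pairing, named the substituted carbon at terminal nitrogen path, N1 bonds to C7 and N3 bonds to C2, giving `CC(C)[N:1]1[CH2:7][C@@:2](C)(C2CC2)[N:3]=[N:6]1`. On either path two bonds form, C2-C7 drops to a single bond, N1-N6 drops to a single bond, and the reacting atoms form a ring of five atoms at the transition state.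

What can be said from the structures alone? The forecaster mistook N3 for the more nucleophilic end of the azide, which is in fact the substituted nitrogen, N1. The forecaster reasoned from that premise that N3 should turn toward C7, which it took for the alkene carbon with the larger coefficient in the empty orbital, though that carbon is probably C2 instead. The forecaster argued that bringing N3 onto a carbon bearing two substituents would carry a penalty. The forecaster thought that the isopropyl group on N1 next to the substituents of C2 would erode the advantage of pairing N3 with C7. The forecaster expected that the substituted carbon at substituted nitrogen path would have the lower barrier, and it guessed a size for the gap between the two barriers.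

Now to the calculation. Here the level is ωB97M-V/def2-TZVP//B3LYP-D3(BJ)/def2-SVP in the gas phase, energies are told in electronic energy and a barrier is measured from the separated molecules, save where something else is named. The blind forecast that the substituted carbon at substituted nitrogen path would have the lower barrier holds: the barrier in electronic energy above the separated molecules at ωB97M-V/def2-TZVP//B3LYP-D3(BJ)/def2-SVP in the gas phase on the substituted carbon at substituted nitrogen path, 20.1 kcal/mol, is lower than that on the substituted carbon at terminal nitrogen path, 21.4 kcal/mol. The barrier in electronic energy above the separated molecules at ωB97M-V/def2-TZVP//B3LYP-D3(BJ)/def2-SVP in the gas phase of the substituted carbon at substituted nitrogen path lies 1.3 kcal/mol below that of the substituted carbon at terminal nitrogen path. On the size of that gap, the blind forecast of 2.0 kcal/mol for the gap by which the substituted carbon at substituted nitrogen path would lie below the other, both barriers taken in electronic energy above the separated molecules at ωB97M-V/def2-TZVP//B3LYP-D3(BJ)/def2-SVP in the gas phase, came out 0.7 kcal/mol too large, which counts as a hit. The substituted carbon at substituted nitrogen path is favoured over the substituted carbon at terminal nitrogen path, of the paths computed.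

With the barriers in hand, look at the two transition states, one question at a time. Charges are IAO charges and bond orders are Wiberg bond orders in the IAO basis, at B3LYP-D3(BJ)/def2-SVP. Where on the way to the product do the two saddle points stand? The transition state is early in both paths. What do they share? The two paths are about the same in the mean share of their change in bond order that the two forming bonds have made and the charge on N3, all at the transition state.

Next comes the balance between the two new bonds on each path. The synchronicity at the transition state of the substituted carbon at terminal nitrogen path, 1.00, is larger than that at the transition state of the substituted carbon at substituted nitrogen path, 0.87. Then the charges, starting at the substituted nitrogen. The charge on N1 at the transition state of the substituted carbon at substituted nitrogen path, -0.23 e, is more negative than that at the transition state of the substituted carbon at terminal nitrogen path, -0.20 e. The alkene ends carry 0.07 e on C2 at the transition state of the substituted carbon at substituted nitrogen path and -0.31 e on C7. Across the fork, the two atoms carry 0.02 e on C2 at the transition state of the substituted carbon at terminal nitrogen path and -0.27 e on C7.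

Past the transition states lie the products. The reaction energy in electronic energy between the separate, relaxed molecules of the two sides at ωB97M-V/def2-TZVP//B3LYP-D3(BJ)/def2-SVP in the gas phase on the substituted carbon at substituted nitrogen path, -29.4 kcal/mol, is higher than that on the substituted carbon at terminal nitrogen path, -31.7 kcal/mol. Finally, one more comparison of the two barriers: the barrier in electronic energy above the separated molecules at B3LYP-D3(BJ)/def2-SVP in the gas phase on the substituted carbon at substituted nitrogen path, 13.4 kcal/mol, is lower than that on the substituted carbon at terminal nitrogen path, 15.3 kcal/mol.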